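`CC(C)/[CH:3]=[S+:5]/[O-:8].C1CC1[CH:1]=[CH2:9]>>CC(C)[C@@H:3]1[S:5][O:8][C@H:1](C2CC2)[CH2:9]1`

`CC(C)/[CH:3]=[S+:5]/[O-:8].Brc1ccc([CH:1]=[CH2:9])cc1>>CC(C)[C@H:3]1[S:5][O:8][C@@H:1](c2ccc(Br)cc2)[CH2:9]1`

The two reactions drawn here belong to one class: read from left to right, each is a 1,3-dipolar cycloaddition of a sulfine (a thiocarbonyl oxide) to an alkene.

The single change between the two structures is the group on C1 of the alkene: a cyclopropyl ring in the cyclopropyl member, and a benzene ring with bromine at the carbon opposite its point of attachment in the 4-bromophenyl member. The sulfine is one and the same molecule in each reaction. Its C3 carries an isopropyl group and one hydrogen and is doubly bonded to S5, which bears a formal positive charge; S5 is bonded to O8, which bears a formal negative charge. The three atoms C3, S5 and O8 make up the dipole. In the alkene partner, C1 is doubly bonded to C9; C9 is a terminal methylene, and C1 carries one hydrogen beside the varied group. In both members two bonds form, C3-C9 and O8-C1. C3-S5 drops to a single bond, and C9-C1 drops to a single bond. The varied group sits directly on C1, an atom of the new O8-C1 bond. The products are neutral five-membered rings, with C3, S5, O8, C1 and C9 in that order around the ring: sulfur and oxygen are neighbours, C9 is a methylene between C3 and C1, the isopropyl group stands on C3 and the varied group on C1. Each product is drawn as one stereoisomer, with C3 and C1 as stereocentres.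

The geometries come from B3LYP-D3(BJ)/def2-SVP for both levels; the numbers compared are electronic energies in the gas phase; the two barriers have the same kind of zero: the separated molecules; gaps of 1.0 kcal/mol or less are left uncalled.

The cyclopropyl member comes to a barrier of 8.1 kcal/mol at B3LYP-D3(BJ)/def2-SVP, the 4-bromophenyl member to one of 3.9 kcal/mol: the two lie 4.2 kcal/mol apart, and the 4-bromophenyl member has the lower barrier.

The cyclopropyl member's barrier stands at 20.1 kcal/mol and the 4-bromophenyl member's at 15.5 kcal/mol at ωB97M-V/def2-TZVP; the 4-bromophenyl member's is the lower by 4.6 kcal/mol.

From B3LYP-D3(BJ)/def2-SVP to ωB97M-V/def2-TZVP the cyclopropyl member's barrier moves by +12.0 kcal/mol and the 4-bromophenyl member's by +11.6 kcal/mol; the gap between the two, counted as the 4-bromophenyl member's barrier less the cyclopropyl member's, changes from -4.2 kcal/mol to -4.6 kcal/mol, by 0.4 kcal/mol.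

Taking the counted pairs of the class together, 436 pairs of 356 reactions, a barrier's move has a median size of 11.6 kcal/mol, a gap's move one of 0.7 kcal/mol, and eight of ten gaps move by no more than 1.1 kcal/mol; of the 297 pairs whose gap is called at B3LYP-D3(BJ)/def2-SVP, the order at ωB97M-V/def2-TZVP is the same in 249, the reverse in none and too close to call in 48; this pair is one of those counted.

Where a further pair of the class comes in, the gap at ωB97M-V/def2-TZVP is usually found within 1.1 kcal/mol of the gap at B3LYP-D3(BJ)/def2-SVP; a single barrier is another matter: its median move, 11.6 kcal/mol, is at least twice the gap's, 0.7 kcal/mol; these numbers are on the change of level alone, not on how true either level is.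

This pair's own move of the gap, 0.4 kcal/mol, lies within the 1.1 kcal/mol that covers eight cases of ten; and the order stands: the lower barrier is the 4-bromophenyl member's at B3LYP-D3(BJ)/def2-SVP and at ωB97M-V/def2-TZVP.

How often such an estimate holds was counted on some computed cases of the class; for further cases it may hold less often.

The members are compared by their endo transition states, and the exo ones are left out.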